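`[H]/[N:8]=[C:7](\[N:9]=C)[CH2:6][C:4](N)=O`

Student: If a paper quotes one barrier for this rearrangement, how much does that number move when the level of theory is changed?

Tutor: Let us take the step itself before any energy. One bond has to be made, C4-N9, which forms, and one has to go, C6-C4, which breaks. The whole change is `[H]/[N:8]=[C:7](\[N:9]=C)[CH2:6][C:4](N)=O>>[H]/[N:8]=[C:7](\[N+:9](=C)[C:4](N)=O)[CH2-:6]`. In the reactant `[H]/[N:8]=[C:7](\[N:9]=C)[CH2:6][C:4](N)=O` the amide carbon C4 hangs on the methylene carbon C6, and C6 is joined to C7. The same C7 carries two nitrogens: the imine nitrogen N8, which bears a hydrogen, and N9, which is doubly bonded to a terminal methylene group. The amide group therefore travels from C6 to N9, across C7. In the product `[H]/[N:8]=[C:7](\[N+:9](=C)[C:4](N)=O)[CH2-:6]` the drawing puts a positive formal charge on N9, now bonded to C4, and a negative formal charge on C6, which has kept only C7 as its carbon neighbour. At the saddle point the reacting atoms form a ring of four atoms: C4, C6, C7 and N9.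

Now your question can be put more sharply. The saddle point and the minima on both sides were optimised at B3LYP-D3(BJ)/def2-SVP, and every other level is a single point on those structures. Which way does the barrier go when the level is exchanged, and by how much? What does the dispersion term do by itself?

A convention comes before the energies: energies are given in electronic energy at B3LYP-D3(BJ)/def2-SVP in the gas phase, unless something else is named, and a barrier is counted from the minimum at the reactant end of the path.

Begin with the shifts, and with the change closest to home, which is the dispersion term. Here at B3LYP-D3(BJ)/def2-SVP, in electronic energy, the D3(BJ) dispersion term lowers the barrier, counted from the minimum at the reactant end of the path, by 1.3 kcal/mol. Next we leave that level altogether. In the calculation, going from B3LYP-D3(BJ)/def2-SVP to M06-2X/def2-TZVP//B3LYP-D3(BJ)/def2-SVP, in electronic energy in the gas phase, raises the barrier, counted from the minimum at the reactant end of the path, by 1.4 kcal/mol. For the third of the other levels, going from B3LYP-D3(BJ)/def2-SVP to ωB97M-V/def2-TZVP//B3LYP-D3(BJ)/def2-SVP, in electronic energy in the gas phase, raises the barrier, counted from the minimum at the reactant end of the path, by 2.7 kcal/mol.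

With the shifts in hand, how high is the climb itself at each level? Taking the levels in the same order as above, with the saddle point and the minima on both sides kept as optimised at B3LYP-D3(BJ)/def2-SVP, the barrier in electronic energy above the minimum at the reactant end of the path in the gas phase comes to 68.6 kcal/mol at B3LYP-D3(BJ)/def2-SVP, 69.9 kcal/mol at B3LYP/def2-SVP, 70.0 kcal/mol at M06-2X/def2-TZVP and 71.4 kcal/mol at ωB97M-V/def2-TZVP.

You may also ask where the path ends in energy, given the two formal charges drawn in the product. At the level of the geometries the computed result is a reaction energy in electronic energy between the minima at the two ends of the path at B3LYP-D3(BJ)/def2-SVP in the gas phase that comes to 45.9 kcal/mol. With the dispersion term left out, the two minima give a reaction energy in electronic energy between the minima at the two ends of the path at B3LYP/def2-SVP//B3LYP-D3(BJ)/def2-SVP in the gas phase that comes to 47.0 kcal/mol. Then comes a reaction energy in electronic energy between the minima at the two ends of the path at M06-2X/def2-TZVP//B3LYP-D3(BJ)/def2-SVP in the gas phase that comes to 47.3 kcal/mol. The series closes with a reaction energy in electronic energy between the minima at the two ends of the path at ωB97M-V/def2-TZVP//B3LYP-D3(BJ)/def2-SVP in the gas phase that comes to 49.4 kcal/mol.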